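`CCC[C:6]([CH:9]=[CH2:8])=[CH2:3].O=C[CH:2]=[CH2:5]`

Study notes, for later: the ring to keep in view is the one the reacting atoms form at the saddle point, six atoms, C2, C5, C3, C6, C9 and C8, in this step: `CCC[C:6]([CH:9]=[CH2:8])=[CH2:3].O=C[CH:2]=[CH2:5]>>CCC[C:6]1=[CH:9][CH2:8][C@H:2](C=O)[CH2:5][CH2:3]1`. Reading the drawing, C6 carries the propyl chain and the methylene end C3, and through C9 it reaches the second methylene end, C8. In the other molecule, C2 carries the formyl group and is double-bonded to the methylene carbon C5. Two bonds have to appear: C8-C2 forms, and C3-C5 forms. C6-C3 drops to a single bond. C8-C9 drops to a single bond. C2-C5 drops to a single bond. C9-C6 rises to a double bond. The product, `CCC[C:6]1=[CH:9][CH2:8][C@H:2](C=O)[CH2:5][CH2:3]1`, is a ring of six carbons, with the propyl chain on C6 and the formyl group on C2.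

The step drawn here, read from left to right, is a Diels-Alder reaction.

The saddle point is exo, with the formyl group s-cis to the C2-C5 double bond. It and the minima on both sides were optimised at B3LYP-D3(BJ)/def2-SVP in gas phase, and each further level in these notes is a single point on those structures. Open questions for this one saddle point: how high is the barrier at the geometry's own level, what does each other level give for the barrier and the reaction energy, and how large is each shift against the geometry's own level?

Unless something else is named, an energy here is an electronic energy at B3LYP-D3(BJ)/def2-SVP in the gas phase and a barrier is counted from the separated molecules. The geometry's own level gives a barrier of 9.6 kcal/mol at B3LYP-D3(BJ)/def2-SVP in the gas phase, in electronic energy, above the separated molecules. For the two ends of the step, the calculation has a reaction energy of -45.4 kcal/mol at B3LYP-D3(BJ)/def2-SVP in the gas phase, in electronic energy, between the separate, relaxed molecules of the two sides.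

Next name to take: B3LYP/def2-SVP. On the saddle point, this single point comes out as a barrier of 17.3 kcal/mol at B3LYP/def2-SVP//B3LYP-D3(BJ)/def2-SVP in the gas phase, in electronic energy, above the separated molecules. Between the two sides, it comes to a reaction energy of -39.8 kcal/mol at B3LYP/def2-SVP//B3LYP-D3(BJ)/def2-SVP in the gas phase, in electronic energy, between the separate, relaxed molecules of the two sides. In electronic energy in the gas phase, the change from B3LYP-D3(BJ)/def2-SVP to B3LYP/def2-SVP//B3LYP-D3(BJ)/def2-SVP raises the barrier, counted from the separated molecules, by 7.7 kcal/mol.

Then the two levels that share a basis set, M06-2X/def2-TZVP and ωB97X-D/def2-TZVP, one after the other. The saddle point is assigned a barrier of 15.9 kcal/mol at M06-2X/def2-TZVP//B3LYP-D3(BJ)/def2-SVP in the gas phase, in electronic energy, above the separated molecules. The two sides are separated by a reaction energy of -44.1 kcal/mol at M06-2X/def2-TZVP//B3LYP-D3(BJ)/def2-SVP in the gas phase, in electronic energy, between the separate, relaxed molecules of the two sides. In electronic energy in the gas phase, the change from B3LYP-D3(BJ)/def2-SVP to M06-2X/def2-TZVP//B3LYP-D3(BJ)/def2-SVP raises the barrier, counted from the separated molecules, by 6.3 kcal/mol.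

Last name in these notes. The saddle point now has a barrier of 16.9 kcal/mol at ωB97X-D/def2-TZVP//B3LYP-D3(BJ)/def2-SVP in the gas phase, in electronic energy, above the separated molecules. For the two sides, the calculation has a reaction energy of -45.9 kcal/mol at ωB97X-D/def2-TZVP//B3LYP-D3(BJ)/def2-SVP in the gas phase, in electronic energy, between the separate, relaxed molecules of the two sides. In electronic energy in the gas phase, the change from B3LYP-D3(BJ)/def2-SVP to ωB97X-D/def2-TZVP//B3LYP-D3(BJ)/def2-SVP raises the barrier, counted from the separated molecules, by 7.3 kcal/mol.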